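I begin at the reactant end, with the structures alone. The reaction as drawn is `C[CH-:7][S@@+:9](C)[C:5](C)(C)[CH3:4]>>C[CH2:7][S:9]C.C[C:5](C)=[CH2:4]`. I read the left side, `C[CH-:7][S@@+:9](C)[C:5](C)(C)[CH3:4]`. S9 carries the formal plus charge and holds three carbons: a methyl group, C7 and C5. C7 carries the formal minus charge and holds a methyl group of its own. C5 holds two methyl groups, C4 and S9. C4 is a methyl carbon too, and H4 is one of its three hydrogens. I read the right side: `C[CH2:7][S:9]C` and `[CH2:4]=[C:5](C)C`. S9 ends up in the sulfide with C7. C4 and C5 end up in the alkene. Now I count the changes. H4-C7 forms. H4-C4 breaks. C5-S9 breaks. C4-C5 rises to a double bond. That makes one new bond and two broken ones, and H4 passes from C4 to C7.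

The step drawn here, read from left to right, is an alpha',beta elimination of a free sulfonium ylide over five centres, the ylide carbon taking the beta hydrogen, giving an alkene and a sulfide.

I commit to that name and walk the path. The path has a single stage. I fix my terms now: unless the sentence names something else, read every energy as electronic energy at B3LYP-D3(BJ)/def2-SVP in the gas phase and every barrier as measured from the minimum at the reactant end of the path. By bond order is meant the Wiberg bond order in the IAO basis, by charge the IAO charge.

I take H4 and the bond C5-S9, and I start the walk there. In the calculation, once 1% of the stretch of the path in which the bonds change lies behind, the electronic energy at B3LYP-D3(BJ)/def2-SVP in the gas phase has come to 4.0 kcal/mol above the minimum at the reactant end of the path; H4-C7 measures 2.46 Å (bond order 0.03), H4-C4 measures 1.11 Å (0.93), C5-S9 measures 2.09 Å (0.57).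

Next comes the top of the climb. Where does the transition state lie? The transition state is reached at 52% of the stretch of the path in which the bonds change. I check three bonds there: H4-C7, H4-C4 and C5-S9. Once 52% of the stretch of the path in which the bonds change lies behind, the electronic energy at B3LYP-D3(BJ)/def2-SVP in the gas phase has come to 9.2 kcal/mol above the minimum at the reactant end of the path; H4-C7 measures 1.78 Å (bond order 0.22), H4-C4 measures 1.19 Å (0.73), C5-S9 measures 2.42 Å (0.37). The climb comes out as a barrier of 9.2 kcal/mol above the minimum at the reactant end of the path, in electronic energy at B3LYP-D3(BJ)/def2-SVP in the gas phase. Beside it stands a barrier of 18.7 kcal/mol above the minimum at the reactant end of the path, in electronic energy at ωB97M-V/def2-TZVP//B3LYP-D3(BJ)/def2-SVP in the gas phase.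

How far have the bond changes come at the transition state? Judged by how far the bond changes have come at the transition state, 30% on average (under 40% early, over 60% late), the transition state is early; the per cent of the stretch says where it lies on the way, which is another measure. Which has come further there, C5-S9 or H4-C7? C5-S9 is further along than H4-C7 at the transition state. And C5-S9 against H4-C4? C5-S9 is further along than H4-C4 at the transition state. Do the two bonds to H4 change together or one after the other? Along the path H4-C4 and H4-C7 change together. At what point of the stretch does each of C5-S9 and H4-C7 reach half of its change? C5-S9 reaches half of its change at 57% of the stretch of the path in which the bonds change; H4-C7 reaches half of its change at 62% of that stretch.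

The point at 52% of the stretch of the path in which the bonds change is not the path's end: its energy stands 48.5 kcal/mol above the minimum at the product end of the path. The step as a whole carries a reaction energy of -39.3 kcal/mol between the minima at the two ends of the path, in electronic energy at B3LYP-D3(BJ)/def2-SVP in the gas phase.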